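`O=[S@:6]1[O:7][CH2:3][CH:4]=[CH:9][C@H:5]1c1ccc(F)cc1`

Start with the ring of atoms in which the bonds change: S6, O7, C3, C4, C9 and C5, six atoms closed into one ring. S6 also carries an oxygen outside the ring, C5 carries the fluorophenyl group, and C3 is a methylene end. Here is the step as drawn: `O=[S@:6]1[O:7][CH2:3][CH:4]=[CH:9][C@H:5]1c1ccc(F)cc1>>O=[S:6]=[O:7].Fc1ccc(/[CH:5]=[CH:9]/[CH:4]=[CH2:3])cc1`

As drawn, from left to right, this step is a retro-hetero-Diels-Alder loss of sulfur dioxide from a sultine to a diene.

Now read the two sides against each other. Two bonds break: C5-S6 and C3-O7. C5-C9 rises to a double bond, C4-C3 rises to a double bond, and C9-C4 drops to a single bond. O7-S6 rises to a double bond, and that oxygen and S6 leave as one small molecule.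

So what does this step cost? You will hear "the barrier" as if it were one number, yet one saddle point can be quoted in several ways. Which kind of energy are you quoting? And from which point are you counting?

Fix the convention before any number: barriers are counted from the reactant at its lowest located minimum; unless something else is named they are given in electronic energy, in the gas phase, at ωB97M-V/def2-TZVP//B3LYP-D3(BJ)/def2-SVP. On that footing, the calculation gives the step a 24.1 kcal/mol barrier in electronic energy above the reactant at its lowest located minimum at ωB97M-V/def2-TZVP//B3LYP-D3(BJ)/def2-SVP in the gas phase.

Now go through the kinds of energy one at a time. Zero-point energy is the vibrational energy that a molecule keeps even in its lowest vibrational state. With that term included, the step has a 22.3 kcal/mol barrier in electronic energy with zero-point energy above the reactant at its lowest located minimum at ωB97M-V/def2-TZVP//B3LYP-D3(BJ)/def2-SVP in the gas phase. What about enthalpy? Here you find a 22.6 kcal/mol barrier in enthalpy above the reactant at its lowest located minimum at ωB97M-V/def2-TZVP//B3LYP-D3(BJ)/def2-SVP in the gas phase.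

Next take free energy, treated in the harmonic way, where the saddle point comes out with a 21.9 kcal/mol barrier in free energy (harmonic, 1 atm) above the reactant at its lowest located minimum at ωB97M-V/def2-TZVP//B3LYP-D3(BJ)/def2-SVP in the gas phase. Treat the low modes after Grimme, and you have a 22.0 kcal/mol barrier in free energy (low modes after Grimme, 1 atm) above the reactant at its lowest located minimum at ωB97M-V/def2-TZVP//B3LYP-D3(BJ)/def2-SVP in the gas phase.

And the standard state? Keep the harmonic treatment and change it, and the step has a 21.9 kcal/mol barrier in free energy (harmonic, 1 M) above the reactant at its lowest located minimum at ωB97M-V/def2-TZVP//B3LYP-D3(BJ)/def2-SVP in the gas phase. With the low modes after Grimme in that standard state, you arrive at a 22.0 kcal/mol barrier in free energy (low modes after Grimme, 1 M) above the reactant at its lowest located minimum at ωB97M-V/def2-TZVP//B3LYP-D3(BJ)/def2-SVP in the gas phase.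

That leaves the starting point of the count. The reactant here is one molecule, with no partners to separate. Take the minimum at the reactant end of the path as your zero, and the step has a 24.1 kcal/mol barrier in electronic energy above the minimum at the reactant end of the path at ωB97M-V/def2-TZVP//B3LYP-D3(BJ)/def2-SVP in the gas phase.

Where does the step lead? The path shows a reaction energy in electronic energy between the minima at the two ends of the path at B3LYP-D3(BJ)/def2-SVP in the gas phase that comes to 6.0 kcal/mol. The path also shows a reaction energy in electronic energy between the minima at the two ends of the path at ωB97M-V/def2-TZVP//B3LYP-D3(BJ)/def2-SVP in the gas phase that comes to 3.9 kcal/mol.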